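`C[CH:9](O)[C:5](C)(N)[NH:7][CH:3](C)C`

Three bonds carry this step. C5-C9 breaks, C3-H3 breaks, and C9-H3 forms. The starting molecule is `C[CH:9](O)[C:5](C)(N)[NH:7][CH:3](C)C`, and the whole change is `C[CH:9](O)[C:5](C)(N)[NH:7][CH:3](C)C>>C[C:3](C)=[NH+:7][C-:5](C)N.C[CH2:9]O`.

What do the drawn structures say about where these atoms stand? C5 bears a methyl group, an amino group, the nitrogen N7 and the carbon C9. C9 bears a methyl group and a hydroxyl group. N7 links C5 to C3, and C3 bears two methyl groups and the hydrogen H3. H3 leaves C3 and ends on C9. C9, cut off from C5, departs with H3 as `CCO`.

What remains? The fragment `C[C:3](C)=[NH+:7][C-:5](C)N` keeps C3, N7 and C5 in a chain. It is drawn with a double bond from C3 to N7, a positive formal charge on N7 and a negative formal charge on C5. One molecule has become two.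

At which level were the structures found? The saddle point and the minima on both sides of it were optimised at B3LYP-D3(BJ)/def2-SVP in the gas phase. The other levels are single points on those same structures. A convention is needed now: unless something else is named, an energy here is an electronic energy at B3LYP-D3(BJ)/def2-SVP in the gas phase, and a barrier is counted from the minimum at the reactant end of the path.

Two questions are open. What does the dispersion term do to the barrier of this step? What does a change of level do to it?

The dispersion term is taken up at once: at B3LYP-D3(BJ)/def2-SVP, in electronic energy, the D3(BJ) dispersion term moves the barrier, counted from the minimum at the reactant end of the path, by 0.4 kcal/mol, which counts as about the same.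

Then comes the level with another functional and another basis set. For this saddle point, going from B3LYP-D3(BJ)/def2-SVP to ωB97M-V/def2-TZVP//B3LYP-D3(BJ)/def2-SVP, in electronic energy in the gas phase, raises the barrier, counted from the minimum at the reactant end of the path, by 10.5 kcal/mol.

How high is the barrier itself at each of the three levels? In the calculation, keeping the structures of the saddle point and of the minima on both sides as B3LYP-D3(BJ)/def2-SVP gave them, the barrier in electronic energy above the minimum at the reactant end of the path in the gas phase is 70.1 kcal/mol at B3LYP-D3(BJ)/def2-SVP, 70.5 kcal/mol at B3LYP/def2-SVP and 80.7 kcal/mol at ωB97M-V/def2-TZVP.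

How does the energy of the two products, held in the minimum at the far end of the path, stand against that of the starting molecule? At the geometry's own level the calculation gives a 43.3 kcal/mol reaction energy in electronic energy between the minima at the two ends of the path at B3LYP-D3(BJ)/def2-SVP in the gas phase. With the dispersion term left out, the step has a 40.4 kcal/mol reaction energy in electronic energy between the minima at the two ends of the path at B3LYP/def2-SVP//B3LYP-D3(BJ)/def2-SVP in the gas phase. The third level yields a 55.4 kcal/mol reaction energy in electronic energy between the minima at the two ends of the path at ωB97M-V/def2-TZVP//B3LYP-D3(BJ)/def2-SVP in the gas phase.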